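On the six-membered ring of `COC(=O)C[c:11]1[n:5][n:7][cH:6][n:2][n:8]1`, C11 carries a methylene group that bears a methyl ester, and C6, opposite it, carries a hydrogen. The four other ring atoms are nitrogens, N5 and N7 on one side, N2 and N8 on the other. In `C[C:9]#[CH:4]`, C9 carries a methyl group and C4 a hydrogen. The whole step as drawn is `COC(=O)C[c:11]1[n:5][n:7][cH:6][n:2][n:8]1.C[C:9]#[CH:4]>>COC(=O)C[C@:11]12[N:5]=[N:7][C@H:6]([N:2]=[N:8]1)[CH:4]=[C:9]2C`. The step drawn here, read from left to right, is a Diels-Alder reaction of an azine with an alkyne. Two bonds form, C11-C9 and C6-C4, and they join the two opposite ring carbons to the two alkyne carbons, with the methyl-bearing C9 on the ester-bearing side. C9-C4, a triple bond in the alkyne, is a double bond in the product. N5-N7 and N8-N2 rise to double bonds, while C11-N5, C11-N8, N7-C6 and N2-C6 drop to single bonds. What is new in the product is a bicycle with C11 and C6 as bridgeheads, linked through three two-atom bridges. C11 now bears the side chain, two nitrogens and C9; C6 bears its hydrogen, two nitrogens and C4. Electronic energies in the gas phase, barriers from the separated molecules; both levels on geometries from B3LYP-D3(BJ)/def2-SVP. 22.2 kcal/mol at B3LYP/def2-SVP, 13.1 kcal/mol at B3LYP-D3(BJ)/def2-SVP: this step's barrier moves by -9.1 kcal/mol between the two. Computed alike, 182 steps of its class show a median move of -9.1 kcal/mol; the middle eight tenths reach from -10.9 kcal/mol to -7.2 kcal/mol: this step lies inside that span. For a next step computed alike expect the barrier at B3LYP-D3(BJ)/def2-SVP within 1.9 kcal/mol of its barrier at B3LYP/def2-SVP plus the class's median: the sum lay that near in eight of ten or more of the steps counted. Taken as it is, this step's barrier at B3LYP/def2-SVP misses the one at B3LYP-D3(BJ)/def2-SVP by 9.1 kcal/mol; the median puts the sum at 13.1 kcal/mol, a distance of 0.0 kcal/mol: within the allowance. This step is itself among the 182 steps counted.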